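The forecaster thought at once of a shift of an alkoxy group onto a neighbouring carbene carbon. The structures as drawn allow that reading. In the reactant `[H]/[O+:7]=[C-:6]\[C:1]([O:3]C)=[CH2:9]`, C6 carries the formal negative charge and is bonded to O7, which carries the formal positive charge and a hydrogen atom. C6 is also bonded to C1, and C1 carries the methoxy oxygen O3 and the terminal methylene carbon C9. In the product `C[O:3][C:6]([OH:7])=[C:1]=[CH2:9]`, the methoxy group stands on C6 beside the hydroxyl group, and C1 lies between two double bonds. One bond, C6-O3, forms, and one bond, O3-C1, breaks. C6-O7 drops to a single bond, and C6-C1 rises to a double bond. O3, C1 and C6 make up a three-membered ring at the transition state, while O7 and C9 lie outside it.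

The forecaster pictured O3 swinging across as a bridge bonded to both carbons at once. It reasoned that the step should release much energy, since a carbene would become a closed-shell allene with two oxygen substituents on its end carbon. From this the forecaster inferred that the transition state would be early. O3 was therefore expected to remain close to C1, with the breaking bond stretched only slightly, and the contact to C6 was expected to be still long. On the height of the barrier, the forecaster argued in both directions. It thought that donation from the hydroxyl oxygen would make the carbene centre a poorer acceptor, and that the unsaturated carbon C1 would grip its oxygen tightly; both effects should add to the cost. Against this, the forecaster judged that the lone pairs of the migrating oxygen would bridge easily and should make the three-membered arrangement cheaper. The barrier it expected was the outcome of weighing these effects.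

The geometry of the bridge comes before any energy. The reference values along the path are O3-C1 at 1.35 Å at the reactant end of the path for the bond that breaks and C6-O3 at 1.35 Å at the product end of the path for the bond that forms. The optimised saddle point has a single imaginary frequency of 660i cm-1, and the new bond appears there as C6-O3 at 1.58 Å at the transition state. The forecast of 1.95 Å for C6-O3 came out 0.37 Å too long. The old bond of the bridging oxygen is found as O3-C1 at 1.70 Å. For this second side of the ring, the forecast of 1.55 Å for O3-C1 came out 0.15 Å too short, which counts as a hit. In the motion across the saddle point, O3-C1 makes up 70% of the stretching of the two forming and breaking bonds in the imaginary mode.

How far the bonding has changed is a separate question from the distances, and it needs a definition: the charges are IAO charges and the bond orders are of Wiberg's kind, in the IAO basis, at B3LYP-D3(BJ)/def2-SVP. Within the ring, the analysis assigns a C6-O3 bond order of 0.68 at the transition state and an O3-C1 bond order of 0.57. The carbon skeleton and the hydroxyl side take part as well, with a C6-C1 bond order of 1.44, a C9-C1 bond order of 1.74 and a C6-O7 bond order of 1.17. Counted as progress, C6-O3 has made 64% of its change in bond order, and O3-C1 has made 51% of its change in bond order. On average the two forming and breaking bonds stand at 57% of their change in bond order. On the position of the saddle point along the path, the blind forecast that the transition state would be early does not hold: this is a central transition state.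

The energies remain, and a convention applies to them: energies are given in electronic energy at M06-2X/def2-TZVP//B3LYP-D3(BJ)/def2-SVP in the gas phase, unless something else is named, and a barrier is counted from the minimum at the reactant end of the path. The two ends of the path are separated by a -31.4 kcal/mol reaction energy in electronic energy between the minima at the two ends of the path at M06-2X/def2-TZVP//B3LYP-D3(BJ)/def2-SVP in the gas phase. Passing O3 through the three-membered ring costs a barrier in electronic energy above the minimum at the reactant end of the path at M06-2X/def2-TZVP//B3LYP-D3(BJ)/def2-SVP in the gas phase that comes to 47.8 kcal/mol. Set against this value, the blind forecast of 21.0 kcal/mol for the barrier in electronic energy above the minimum at the reactant end of the path at M06-2X/def2-TZVP//B3LYP-D3(BJ)/def2-SVP in the gas phase came out 26.8 kcal/mol too low.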